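A: How high is the barrier for this hydrogen shift?

B: Look at the step first. `[RhH2+:6]<-1<-2(<-[P:3](c3ccccc3)(c3ccccc3)CC[P:4]2(c2ccccc2)c2ccccc2)(<-[OH]C)<-[CH2:2]=[CH:1]1[C@H](c1ccc(cc1)O)OC/C=C/c1ccc(O)cc1>>[RhH+:6]<-1(<-[P:4](CC[P:3]1(c1ccccc1)c1ccccc1)(c1ccccc1)c1ccccc1)([C@@H:1]([CH3:2])[C@H](c1ccc(cc1)O)OC/C=C/c1ccc(cc1)O)<-[OH]C` The source of both geometries and energies is OrbMol v2, a neural network potential.

A: What sits on the metal?

B: Rh6 holds H6, a second hydrogen and, side-on, the alkene C1-C2. At the start Rh6 bears bis(diphenylphosphino)ethane and methanol. The complex bears a single positive charge in all, with no counterion. C1 carries a carbon bearing a hydroxyphenyl ring and an ether oxygen, and that oxygen leads to an allyl chain ending in another hydroxyphenyl ring.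

A: And the step itself?

B: What happens here is a hydride shift from a cationic rhodium dihydride to the end carbon of a bound alkene. At the start the alkene is already lined up with the bond from Rh6 to H6. C2-H6 forms while Rh6-H6 and Rh6-C2 turn into an agostic contact. C1 stays on Rh6 as an alkyl carbon.

A: What did the forecast say?

B: The forecaster saw a note on the starting form, the drawing and the kind of step, and no number. It took the metal for electron-poor and judged that the ready alignment needed little reorganisation, with H6 passing to the terminal carbon C2 while C1 stayed on Rh6 as a secondary alkyl. It reasoned that the rigid chelate holding P3 and P4 and the weak, adaptable methanol kept the barrier low, while the other hydride loosened the ligands facing it. Only the crowded carbon next to C1, its aryl and ether arms pressing on the phenyl rings of phosphorus, added enough strain to rule out an almost barrierless step. It judged the trade of a pi bond and a metal-hydrogen bond for a carbon-hydrogen bond and a metal-carbon bond downhill by nature, but only moderately, as the product was an unsaturated, hindered secondary alkyl in which a weak agostic contact from the new methyl group or help from the ether oxygen failed to replace the lost alkene donation. It pictured an early, hydride-bridged saddle point with H6 still firmly held by Rh6.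

A: And the calculation?

B: OrbMol v2 imitates ωB97M-V/def2-TZVPD; a small network taught at this level on like steps corrected its electronic energies. One arrangement of the ligands was computed. Counting starts at the starting minimum, with gas-phase electronic energy. The step needs a climb of 2.7 kcal/mol to the saddle point. The barrier rests on one initial conformer. The guess for the barrier, 7.0 kcal/mol, turned out 4.3 kcal/mol too high. Counted from the start, the final form is 2.8 kcal/mol lower. The forecast of -7.0 kcal/mol for end minus start proved 4.2 kcal/mol too low.

A: How do the bonds move?

B: In the first minimum Rh6-H6 is 1.57 Å, at the transition state 1.62 Å, in the second minimum 1.85 Å. On Rh6-H6 at the saddle the forecaster offered 1.70 Å, which is 0.08 Å too long. Rh6-C2 stands at 2.23 Å at the saddle, against 2.26 Å in the first minimum and 2.32 Å in the second minimum. In the second minimum C2-H6 stands at 1.19 Å. At the end H6 and C2 are held by Rh6 in an agostic contact, which the drawing leaves out. C1-C2 is 1.38 Å in the first minimum, 1.42 Å at the saddle point and 1.49 Å in the second minimum. At the transition state Rh6-C1 is 2.15 Å, in the second minimum 2.06 Å. Rh6-P4 reads 2.34 Å at the saddle point, against 2.39 Å in the first minimum and 2.25 Å in the second minimum. At the transition state Rh6-P3 stands at 2.31 Å; it is 2.27 Å in the first minimum and 2.36 Å in the second minimum. The angle C1-Rh6-H6 is about 100° in the first minimum, about 85° at the saddle point and 70° in the second minimum.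

A: What limits these numbers?

B: No length is given for C2-H6 in the transition state, where the method is less certain. Electronic energies hold no zero-point energy, and a hydrogen moves in this step. In one direction, forward or back, the barrier lies near the method's error.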